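Let's put the step on the board: `C=CC[N+:2](=[CH2:8])[O-:4].CO/[CH:7]=[CH:6]/C>>C=CC[N:2]1[CH2:8][C@H:6](C)[C@@H:7](OC)[O:4]1`.

Start with what the drawing gives you at the reacting atoms. What does the left-hand molecule, `C=CC[N+:2](=[CH2:8])[O-:4]`, carry? Its nitrogen, N2, has three neighbours: C8 through a double bond, O4 through a single bond, and an allyl group joined through its methylene carbon. C8 is a bare methylene end, with two hydrogens and no substituent. O4 is bonded to N2 alone and bears the formal negative charge, while N2 bears the formal positive charge.

And the other molecule, `CO/[CH:7]=[CH:6]/C`? Its double bond joins C7 and C6, and each of these two carbons has one hydrogen. C7 bears a methoxy group, attached through its oxygen. C6 bears a methyl group. The two groups are drawn trans across the double bond. You now have all the substituents at the reacting atoms: an allyl group on N2, a methoxy group on C7, a methyl group on C6, and none on C8 or O4.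

As drawn, from left to right, this step is a 1,3-dipolar cycloaddition of a nitrone to an alkene.

Which atoms meet? The methylene end C8 meets the methyl-bearing carbon C6, and C8-C6 forms. The charged oxygen O4 meets the methoxy-bearing carbon C7, and O4-C7 forms. That makes two new bonds, and each joins one partner to the other. What becomes of the double bonds? C8-N2 drops to a single bond, and C6-C7 drops to a single bond. Does any atom leave? None does: every atom of both partners is still there in the product, `C=CC[N:2]1[CH2:8][C@H:6](C)[C@@H:7](OC)[O:4]1`.

Now read that product. N2, C8, C6, C7 and O4 make up a ring of five atoms, and the formal charges are gone. N2 still has its allyl group, and the double bond of that group is drawn unchanged on both sides of the arrow. C6 still has its methyl group. C7 now carries two oxygens, O4 in the ring and the oxygen of the methoxy group. C8 is a ring methylene between N2 and C6. At the saddle point the reacting atoms form a ring of five atoms, and the shape is exo. Endo and exo go by the alkene's methyl group here, and not by its ether group.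

A bond's progress is the share made of its change in Wiberg bond order from end to end of the path; the energies, electronic, in the gas phase, at B3LYP-D3(BJ)/def2-SVP, count from the complex of the two partners. The step has a barrier of 13.7 kcal/mol and a reaction energy of -28.6 kcal/mol. The saddle point has C8-C6 at 2.14 Å (bond order 0.41) and O4-C7 at 2.23 Å (bond order 0.28). On the mean the two forming bonds have come 36% of their way at the saddle point; the 415 steps of its class computed alike show a median of 39%, eight of ten between 30% and 42%: this step lies inside that span. Cut in two at their median reaction energy, -20.9 kcal/mol, these steps part so: the more downhill half has its saddle points at a median of 37%, the other half at 41%: in this class the bonds have come less far at the saddle points of the more downhill steps; this step is of the more downhill half. From class to class: of the 87 classes computed alike, the third whose median reaction energies are the most downhill (-107.9 kcal/mol to -31.5 kcal/mol) has its classes' saddle points at a median of 27%, the middle third 39%, the third at the uphill end (-9.5 kcal/mol to +39.7 kcal/mol) 51%; this step's class, at -20.9 kcal/mol, is of the middle third; for related steps textbooks know this direction, the more downhill the earlier the saddle point, as the Hammond postulate. Eight of ten or more of the steps of this step's class keep within 9 points of its median; allow for as much on a next step of the class; less far the more downhill that next step is.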